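I start with the drawing: `CCO/[C:3](=[CH:1]\COC[CH:9]=[CH2:7])[CH:6]=[CH2:8]>>CCO[C:3]1=[CH:6][CH2:8][CH2:7][C@H:9]2COC[C@@H:1]21`. On the left stands one open chain with no ring in it. C3 carries an ethoxy group. C3 is double-bonded to C1, and it also holds a vinyl group, C6 double-bonded to C8. So C1, C3, C6 and C8 make a diene, two double bonds joined through C3-C6. Now the other end of the chain. C1 carries a methylene group, then comes an ether oxygen, then a second methylene group, and that group ends on C9. C9 is double-bonded to the terminal carbon C7. The link between C1 and C9 therefore holds three atoms: two methylene groups and the oxygen. I have the left side.

Now the right side. C1-C9 forms. C8-C7 forms. That makes two new bonds. C3-C6 rises to a double bond, and the ethoxy group stays on C3. C1-C3 drops to a single bond. C6-C8 drops to a single bond. C9-C7 drops to a single bond. The product holds two rings that share one bond: a six-membered carbon ring and a five-membered ring with the oxygen in it. That is my bond list, and I commit to it.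

As drawn, from left to right, this step is an intramolecular Diels-Alder reaction.

I fix my terms now. By bond order is meant the Wiberg bond order in the IAO basis, by charge the IAO charge. The level is B3LYP-D3(BJ)/def2-SVP in the gas phase, the energies are given in electronic energy and a barrier is counted from the minimum at the reactant end of the path, unless something else is named.

I walk the path from the reactant end. I watch the pair C1 and C9, and the pair C8 and C7. At 1% of the stretch of the path in which the bonds change, the electronic energy at B3LYP-D3(BJ)/def2-SVP in the gas phase is 11.3 kcal/mol above the minimum at the reactant end of the path, with C1-C9 at 2.61 Å (bond order 0.06), C8-C7 at 2.83 Å (0.05).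

Where does the transition state lie? The transition state is reached at 45% of the stretch of the path in which the bonds change. The ring fusion at that saddle point is trans.

How far have the two forming bonds come there? The two forming bonds have made 34% of their change in bond order at the transition state, on average: by that measure (under 40% early, over 60% late) it is early; where it lies on the way, in per cent of the stretch, is another measure.

How high is that saddle point? The calculation gives a barrier that comes to 19.8 kcal/mol in electronic energy above the minimum at the reactant end of the path at B3LYP-D3(BJ)/def2-SVP in the gas phase. Beside it stands a barrier that comes to 24.5 kcal/mol in electronic energy above the minimum at the reactant end of the path at ωB97M-V/def2-TZVP//B3LYP-D3(BJ)/def2-SVP in the gas phase.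

I keep walking, and I look at C1-C9 and C8-C7 once more. At 51% of the stretch of the path in which the bonds change, the electronic energy at B3LYP-D3(BJ)/def2-SVP in the gas phase is 19.1 kcal/mol above the minimum at the reactant end of the path, with C1-C9 at 2.13 Å (bond order 0.44), C8-C7 at 2.26 Å (0.44). The path goes on beyond the point at 51% of that stretch: the energy there is still 57.7 kcal/mol above the minimum at the product end of the path. The whole step has a reaction energy that comes to -38.6 kcal/mol in electronic energy between the minima at the two ends of the path at B3LYP-D3(BJ)/def2-SVP in the gas phase.

Do C1-C9 and C8-C7 change together or one after the other? Along the path C1-C9 and C8-C7 change together.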